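Which bonds have to be made and broken in `CO[B:5](OC)[CH2:2]/[CH:4]=[CH:3]/Cl.FC(F)[CH:6]=[O:8]>>CO[B:5](OC)[O:8][C@@H:6](C(F)F)[C@@H:3](Cl)[CH:4]=[CH2:2]`? C3-C6 and B5-O8 have to form, and C2-B5 has to break. As drawn, from left to right, this step is an allylboration of an aldehyde.

Now take the two molecules in turn. What does the boron compound look like? In `CO[B:5]([CH2:2]/[CH:4]=[CH:3]/Cl)OC`, B5 carries two methoxy groups and the methylene carbon C2. C2 is bonded to C4, C4 is double-bonded to C3, and C3 bears a hydrogen and a chlorine atom. As drawn, the chlorine and C2 stand on opposite sides of that double bond. And the other molecule? `[O:8]=[CH:6]C(F)F` is a small aldehyde: C6 is the carbonyl carbon, double-bonded to O8, and it bears a hydrogen and a difluoromethyl group.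

How do the changes run along the chain? You can trace them from boron around to oxygen. C2-B5 breaks, which takes the methylene carbon off boron, and C4-C2 rises to a double bond. C3-C4 drops to a single bond. C3-C6 forms, joining the chlorine-bearing carbon to the carbonyl carbon, and O8-C6 drops to a single bond. B5-O8 forms, joining the carbonyl oxygen to boron. All of these changes belong to the same step. At the saddle point, the reacting atoms B5, C2, C4, C3, C6 and O8 form a ring of six atoms, a chair.

What is new in `[CH2:2]=[CH:4][C@H:3](Cl)[C@@H:6]([O:8][B:5](OC)OC)C(F)F`? The double bond now stands at the end of the chain, C3 and C6 are stereocentres with their configurations as drawn, and B5 bears three oxygen atoms.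

Electronic energies in the gas phase, barriers from the complex of the two partners; both levels on geometries from B3LYP-D3(BJ)/def2-SVP. At B3LYP-D3(BJ)/def2-SVP the saddle point lies 0.7 kcal/mol below the separated molecules and above the complex to which they first bind, 12.0 kcal/mol below them: the barriers here count from that complex. One caution: in a basis of this size each partner borrows the other's basis functions once the two are close, which lowers the complex and the transition state by a few kcal/mol against the separated molecules (basis-set superposition). This step's barrier reads 11.3 kcal/mol at B3LYP-D3(BJ)/def2-SVP and 15.5 kcal/mol at ωB97M-V/def2-TZVP, a move by +4.2 kcal/mol. In its class, 112 steps computed alike, the same change comes to +3.5 kcal/mol in the median and to between +2.6 kcal/mol and +4.8 kcal/mol in eight of ten: this step lies inside that span. What to allow for on a next step of this class computed alike: 1.3 kcal/mol around the barrier at B3LYP-D3(BJ)/def2-SVP with the class's median added, as in eight of ten or more of these steps. For this step too the sum came within the allowance: 14.8 kcal/mol, 0.7 kcal/mol from its barrier at ωB97M-V/def2-TZVP; taken as it is, the barrier at B3LYP-D3(BJ)/def2-SVP misses that at ωB97M-V/def2-TZVP by 4.2 kcal/mol; this step is itself among the 112 steps counted.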